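Student: When propane hands two hydrogens over to acetic acid, what happens to the four bonds to hydrogen along the way, and how high is the climb?

Tutor: Let us begin at the reactant end, where every bond is still as drawn. The two molecules are `C[C:4](O)=[O:7]` and `C[CH2:5][CH3:9]`. In the acid, C4 is the carbonyl carbon and O7 is the oxygen that is double-bonded to it. In propane, C5 is the middle carbon and carries H5, while C9 is one of the end carbons and carries H9. The products are `C[CH:5]=[CH2:9]` and `C[CH:4](O)[OH:7]`.

Now read off what must change. H5 leaves C5 and ends up on O7, so H5-C5 breaks and O7-H5 forms. H9 leaves C9 and ends up on C4, so H9-C9 breaks and C4-H9 forms. Between the two carbons that give up a hydrogen, C5-C9 rises to a double bond. In the acid, C4-O7 drops to a single bond. Count the atoms involved: C4, O7, H5, C5, C9 and H9 make a ring of six atoms at the transition state.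

That leaves three questions. Do the two hydrogens travel in the same motion or one after the other? Where on the path does the transition state lie? And how high is it?

Two conventions are needed before any number appears. For the energies, the level is B3LYP-D3(BJ)/def2-SVP in the gas phase and the energies are given in electronic energy, unless something else is named; a barrier is counted from the complex of the two partners. For the bonds, charges are IAO charges and bond orders are Wiberg bond orders in the IAO basis.

Take the shape of the path to start with: the path runs in one stage. As for the two bonds that are being made, along the path O7-H5 and C4-H9 change together. The two bonds of propane that are given up are the other pair to ask about, and along the path H5-C5 and H9-C9 change together.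

Where is the top? The calculation finds that the transition state comes at 48% of the stretch of the path in which the bonds change. Look there at each hydrogen in turn, and ask how it stands between the atom it is leaving and the atom it is going to: at 48% of the stretch of the path in which the bonds change the electronic energy at B3LYP-D3(BJ)/def2-SVP in the gas phase is 64.4 kcal/mol above the complex of the two partners, with C4-H9 at 1.31 Å (bond order 0.51), O7-H5 at 1.18 Å (0.50), H9-C9 at 1.40 Å (0.43), H5-C5 at 1.41 Å (0.38). For H5 in particular, H5-C5 and O7-H5 are about equally far along at the transition state. Weighing all the bond changes, judged by how far the bond changes have come, the transition state is central.

Next, move on past the top toward the product end and look at the same four distances again. The thing to check is which partner now holds H5 and which holds H9. The calculation gives that at 74% of the stretch of the path in which the bonds change the electronic energy at B3LYP-D3(BJ)/def2-SVP in the gas phase is 52.5 kcal/mol above the complex of the two partners, with C4-H9 at 1.11 Å (bond order 0.82), O7-H5 at 0.98 Å (0.77), H9-C9 at 1.69 Å (0.11), H5-C5 at 1.73 Å (0.10).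

The height of the climb remains. The path itself gives a barrier of 64.4 kcal/mol in electronic energy above the complex of the two partners at B3LYP-D3(BJ)/def2-SVP in the gas phase. With the energy taken again on the same geometries, the calculation gives a barrier of 69.9 kcal/mol in electronic energy above the complex of the two partners at ωB97M-V/def2-TZVP//B3LYP-D3(BJ)/def2-SVP in the gas phase.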